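The forecaster could see the drawn structures, the bonds that change, the level and the medium; it could see no energy, no length and no charge. What exactly was on the page? The step as drawn is `CC(=O)/[CH:7]=[N+:1](\C)[CH2-:5].CNC(=O)[CH:2]=[CH2:4]>>CNC(=O)[C@H:2]1[CH2:5][N:1](C)[C@H:7](C(C)=O)[CH2:4]1`. The step drawn here, read from left to right, is a 1,3-dipolar cycloaddition of an azomethine ylide to an alkene. Partner A is `[CH2-:5]/[N+:1](C)=[CH:7]/C(C)=O`, which bears N1, C5 and C7, and partner B is `[CH2:4]=[CH:2]C(=O)NC`, which bears C2 and C4.

Read off the drawing, C5 is a methylene end joined to N1, and C7, also joined to N1, bears the acetyl group. N1 carries a methyl group as well. In partner B, C2 bears the methylcarbamoyl group and C4 is a bare methylene end. Two bonds form, C7-C4 and C5-C2. The drawn product holds a five-membered ring.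

What do we need to find out from here? Three things: the lengths of the two forming bonds at the transition state, the position of that structure on the path, and the height of the barrier.

The forecaster reasoned that the bare methylene end C5 would carry the greater negative charge and the largest orbital coefficient. It reasoned that the acetyl group on C7 would soften that end and make it lag. The forecaster thought the amide group on C2 could best accommodate incipient charge. It expected C5-C2 to run ahead of C7-C4 for those reasons. The forecaster expected a shorter C5-C2 and a longer C7-C4 at the transition state. The forecaster judged that partner A should have a high-lying filled orbital and partner B a low-lying empty one. It expected that pairing to make the step facile, with the barrier counted from the complex of the two partners. The forecaster concluded from the forming bonds it pictured that the transition state would be early.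

Now to the calculation, and to a plain question: how many stages does the path have? The path has a single stage, and the exo transition state on it has a single imaginary frequency of 293i cm-1. Which bonds move in that mode? C7-C4 makes up 53% of the stretching of the two forming bonds in the imaginary mode, and C5-C2 makes up 47% of the stretching of the two forming bonds in the imaginary mode.

Next comes the geometry of that saddle point, one forming bond at a time. The optimised structure has C7-C4 measuring 2.27 Å at the transition state. The forecast of 2.50 Å for C7-C4 proved 0.23 Å too long. For the bond at the other end of partner A, the same structure has C5-C2 measuring 2.45 Å. The forecast of 2.20 Å for C5-C2 proved 0.25 Å too short. For scale, the finished ring has C7-C4 measuring 1.56 Å at the product end of the path and C5-C2 measuring 1.58 Å.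

A length alone leaves open how much bond is there. What does it take to measure that? Here by bond order is meant the Wiberg bond order in the IAO basis, by charge the IAO charge, at B3LYP-D3(BJ)/def2-SVP. The saddle point has C7-C4 with a bond order of 0.33 at the transition state and C5-C2 with a bond order of 0.25. Within the partners, the same structure has C4-C2 with a bond order of 1.55 and C5-N1 with a bond order of 1.42. What share of the road from partners to ring does that amount to? C7-C4 stands at 30% of its change in bond order, and C5-C2 stands at 23% of its change in bond order. Where does that leave the structure as a whole? On average the two forming bonds stand at 27% of their change in bond order. The blind forecast that the transition state would be early holds: the transition state is early.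

Does charge pass between the partners at this point? Partner A has given up 0.17 e of charge at the transition state, and partner B has taken up 0.17 e of charge at the transition state. Which pairing of frontier orbitals stands nearer in energy? The gap from the HOMO of partner B to the LUMO of partner A at B3LYP-D3(BJ)/def2-SVP, 5.4 eV, is larger than the gap from the HOMO of partner A to the LUMO of partner B at B3LYP-D3(BJ)/def2-SVP, 4.2 eV.

Energies come last, and the level is ωB97M-V/def2-TZVP//B3LYP-D3(BJ)/def2-SVP in the gas phase, the energies are given in electronic energy and a barrier is counted from the complex of the two partners, unless something else is named. What does it cost to bend each partner into its saddle-point shape? The electronic distortion energy of partner B at B3LYP-D3(BJ)/def2-SVP in the gas phase, 6.0 kcal/mol, is smaller than that of partner A, 8.1 kcal/mol. What do the bent partners get back from each other? In the calculation they meet with an electronic interaction energy of -19.9 kcal/mol between the two distorted partners at the transition state at B3LYP-D3(BJ)/def2-SVP in the gas phase. What lies at the far end of the path? The step as a whole carries a -48.8 kcal/mol reaction energy at ωB97M-V/def2-TZVP//B3LYP-D3(BJ)/def2-SVP in the gas phase, in electronic energy, between the minima at the two ends of the path. That leaves the height of the saddle itself. The calculation gives a barrier of 3.9 kcal/mol at ωB97M-V/def2-TZVP//B3LYP-D3(BJ)/def2-SVP in the gas phase, in electronic energy, above the complex of the two partners. The blind forecast of 11.0 kcal/mol for the barrier in electronic energy above the complex of the two partners at ωB97M-V/def2-TZVP//B3LYP-D3(BJ)/def2-SVP in the gas phase proved 7.1 kcal/mol too high.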